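`CC1(C)[N:8]=[CH:7][O:3][CH2:9]1`

Let us start with the bonds. Two of them carry the whole change in connectivity: C9-N8 forms and C9-O3 breaks. Look at the reactant, `CC1(C)[N:8]=[CH:7][O:3][CH2:9]1`. You see a ring of five atoms in which the methylene carbon C9 is bonded to O3, O3 to C7, and C7 by a double bond to N8. N8 is attached to the carbon that bears the two methyl groups, and that carbon is attached to C9.

Where does C9 end up? In the product, `CC1(C)[N:8]([CH:7]=[O:3])[CH2:9]1`, it has left O3 and is bonded to N8, so a ring of three atoms results: N8, C9 and the dimethyl carbon. What happens to the atoms in between? O3-C7 rises to a double bond, and C7-N8 drops to a single bond. C7 and O3 now stand outside the ring as a formyl group on N8.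

Which atoms take part at the saddle point? C9, O3, C7 and N8, and there they form a ring of four atoms, with C9 passing from O3 to N8.

Now the questions. How high is the barrier for this migration? How much does that number move when the same structures are evaluated by other methods? And what does the reaction energy come to?

You need a convention before you hear any energy: the level is B3LYP-D3(BJ)/def2-SVP in the gas phase and the energies are given in electronic energy, unless something else is named; a barrier is counted from the minimum at the reactant end of the path. The saddle point and the two minima were optimised at that level, and each other level is a single point on those structures.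

How high is the climb, then? The calculation gives a barrier of 55.7 kcal/mol in electronic energy above the minimum at the reactant end of the path at B3LYP-D3(BJ)/def2-SVP in the gas phase. Take away the dispersion term and you get a barrier of 56.1 kcal/mol in electronic energy above the minimum at the reactant end of the path at B3LYP/def2-SVP//B3LYP-D3(BJ)/def2-SVP in the gas phase. Next in line, the calculation gives a barrier of 62.7 kcal/mol in electronic energy above the minimum at the reactant end of the path at M06-2X/def2-TZVP//B3LYP-D3(BJ)/def2-SVP in the gas phase. The remaining functional yields a barrier of 60.2 kcal/mol in electronic energy above the minimum at the reactant end of the path at ωB97M-V/def2-TZVP//B3LYP-D3(BJ)/def2-SVP in the gas phase.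

What about the two ends of the path? At the level of the geometry the calculation gives a reaction energy of 12.2 kcal/mol in electronic energy between the minima at the two ends of the path at B3LYP-D3(BJ)/def2-SVP in the gas phase. In the same order as before, you then find a reaction energy of 11.6 kcal/mol in electronic energy between the minima at the two ends of the path at B3LYP/def2-SVP//B3LYP-D3(BJ)/def2-SVP in the gas phase. After that comes a reaction energy of 13.1 kcal/mol in electronic energy between the minima at the two ends of the path at M06-2X/def2-TZVP//B3LYP-D3(BJ)/def2-SVP in the gas phase. The list closes with a reaction energy of 14.9 kcal/mol in electronic energy between the minima at the two ends of the path at ωB97M-V/def2-TZVP//B3LYP-D3(BJ)/def2-SVP in the gas phase.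

Now set each barrier against that of the geometry's own level. Going from B3LYP-D3(BJ)/def2-SVP to B3LYP/def2-SVP//B3LYP-D3(BJ)/def2-SVP, in electronic energy in the gas phase, moves the barrier, counted from the minimum at the reactant end of the path, by 0.4 kcal/mol, which counts as about the same. Going from B3LYP-D3(BJ)/def2-SVP to M06-2X/def2-TZVP//B3LYP-D3(BJ)/def2-SVP, in electronic energy in the gas phase, raises the barrier, counted from the minimum at the reactant end of the path, by 7.0 kcal/mol. Going from B3LYP-D3(BJ)/def2-SVP to ωB97M-V/def2-TZVP//B3LYP-D3(BJ)/def2-SVP, in electronic energy in the gas phase, raises the barrier, counted from the minimum at the reactant end of the path, by 4.5 kcal/mol.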